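Student: In `C=C=C(C)C(=O)NC`, how does the methylamino group get from the carbonyl carbon onto the middle carbon of the allene, and where along the way does the energy peak?

Tutor: Let us begin at the reactant end, with every bond still as drawn. With labels the molecule is `C=[C:1]=[C:8](C)[C:5](=[O:9])[NH:6]C`. N6 carries a hydrogen and a methyl group and is bonded to the carbonyl carbon C5, which holds O9 by a double bond. C5 is bonded to C8, the allene carbon that carries a methyl group. C8 is doubly bonded to C1, the middle allene carbon, and C1 is doubly bonded to a terminal methylene end.

Now the product, `C=[C:1]([C:8](C)=[C:5]=[O:9])[NH:6]C`. N6 sits on C1 there, and C5 has become the central carbon of a ketene unit. Reading one drawing against the other, N6-C1 forms and N6-C5 breaks. C8-C1 drops to a single bond, and C5-C8 rises to a double bond. The atoms N6, C5, C8 and C1 are the ones involved, so the reacting atoms close a ring of four at the transition state.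

That leaves several things open. Is there a resting place on the way, or is it a single passage? Where does the transition state lie? How high is it? And how do the forming and the breaking bond to nitrogen stand at different points of the path?

Two conventions are needed for the numbers: bond orders are Wiberg bond orders in the IAO basis and charges are IAO charges. Also, the level is B3LYP-D3(BJ)/def2-SVP in the gas phase and the energies are given in electronic energy, unless something else is named; a barrier is counted from the minimum at the reactant end of the path.

On the matter of a resting place, the calculation finds that the path runs in one stage.

Now walk along it and watch nitrogen and its two carbon partners. According to the calculation, 26% into the stretch of the path in which the bonds change, the electronic energy at B3LYP-D3(BJ)/def2-SVP in the gas phase stands at 28.4 kcal/mol above the minimum at the reactant end of the path; N6-C1 is 2.23 Å long (bond order 0.13), N6-C5 is 1.45 Å long (0.96).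

Next, where is the top? The calculation finds that the transition state comes at 36% of the stretch of the path in which the bonds change, and judged by how far the bond changes have come, the transition state is early.

How high is that top? For the path itself the calculation gives a barrier in electronic energy above the minimum at the reactant end of the path at B3LYP-D3(BJ)/def2-SVP in the gas phase that comes to 37.5 kcal/mol. A second treatment on the same geometry gives a barrier in electronic energy above the minimum at the reactant end of the path at ωB97M-V/def2-TZVP//B3LYP-D3(BJ)/def2-SVP in the gas phase that comes to 39.0 kcal/mol.

You also asked about the two bonds to nitrogen. For the forming one, the calculation finds that N6-C1 is half changed at 38% of the stretch of the path in which the bonds change. For the breaking one, N6-C5 is half changed at 54% of that stretch.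

Finally go to the far end of the stretch and look again at what nitrogen is attached to, and at where the energy has settled. There, by the calculation, 100% into the stretch of the path in which the bonds change, the electronic energy at B3LYP-D3(BJ)/def2-SVP in the gas phase stands at 8.0 kcal/mol above the minimum at the reactant end of the path; N6-C1 is 1.44 Å long (bond order 1.01), N6-C5 is 2.50 Å long (0.05).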